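On the left of `CC(=O)N(C)[C:8](/[CH:5]=[CH:6]\[CH:9]=[CH2:3])=[CH2:2]>>CC(=O)N(C)[C:8]1=[CH:5][CH:6]=[CH:9][CH2:3][CH2:2]1`, one substituent stands out: a nitrogen carrying a methyl group and an acetyl group sits on C8, an inner carbon of the open chain. As drawn, from left to right, this step is a 6 pi electrocyclic ring closure.

The reactant `[CH2:3]=[CH:9]/[CH:6]=[CH:5]\[C:8](=[CH2:2])N(C)C(C)=O` has a chain of six carbons, running C2, C8, C5, C6, C9, C3, with three carbon-carbon double bonds in a row: C8-C2, C6-C5 and C3-C9. A single bond separates each double bond from the next. The two chain ends, C2 and C3, are methylene ends, each with two hydrogens and no other group. C5, C6 and C9 each bear one hydrogen. C8 bears no hydrogen; the amide nitrogen takes that place, right next to the end carbon C2. The far end of the chain, C3 and C9, carries hydrogen alone. The middle double bond, C6-C5, is drawn cis, with C8 and C9 on the same side of it.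

One new bond forms, C3-C2, between the two methylene ends, and no bond breaks. C3-C9 drops to a single bond. C6-C5 drops to a single bond. C8-C2 drops to a single bond. C9-C6 rises to a double bond. C5-C8 rises to a double bond. The acetyl group and the methyl group on nitrogen stand outside these changes.

The product `CC(=O)N(C)C1=CC=CCC1` is a six-membered carbon ring. New in it are the ring itself, two neighbouring methylene groups, and two double bonds joined by a single bond, with the amide nitrogen now on a carbon of one of those double bonds.

Electronic energies in the gas phase, barriers from the reactant at its lowest located minimum; both levels on geometries from B3LYP-D3(BJ)/def2-SVP. This step's barrier reads 26.3 kcal/mol at B3LYP/def2-SVP and 25.3 kcal/mol at B3LYP-D3(BJ)/def2-SVP, a move by -1.0 kcal/mol. Eight of ten of the 171 steps of its class computed alike show a move between -3.3 kcal/mol and -1.0 kcal/mol, with a median of -1.5 kcal/mol: this step lies at the upper edge of that span. What to allow for on a next step of this class computed alike: 1.8 kcal/mol around the barrier at B3LYP/def2-SVP with the class's median added, as in eight of ten or more of these steps. Held against this step: the sum, 24.8 kcal/mol, lies 0.5 kcal/mol from the barrier at B3LYP-D3(BJ)/def2-SVP, 25.3 kcal/mol: inside the allowance.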